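On seeing the five-membered ring `C[C:1]1=[C:8](O)[O:7][NH:5][N:2]1C`, the forecaster thought of a cycloreversion that would split it into a three-atom dipole and an alkyne. The drawn structures say which bonds are at stake. N2-C1 breaks and C8-O7 breaks, and the fragments left are `C/[N:2]=[NH+:5]/[O-:7]` and `C[C:1]#[C:8]O`. The atoms N2, N5 and O7 stay linked in one fragment, where the drawn N2-N5 single bond becomes a double bond. C1 and C8 stay linked in the other, where the drawn double bond between them becomes a triple bond.

What would somebody with no computer make of this? The forecaster reasoned that the ring's nitrogen-nitrogen and nitrogen-oxygen single bonds would make it cheaper to open. It reasoned also that the products should be costly, because the dipole would carry formal charge separation and the hydroxyl group would destabilise the alkyne. The forecaster concluded that the step should be endothermic, and that the transition state should therefore lie on the product side. Both breaking bonds were expected to be well extended there. For the barrier, the forecaster thought of a six-electron cycloreversion between unactivated partners and expected a high price for it.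

What has to be known first is the geometry, and that needs a starting value. At the ring minimum the optimised structure has an N2-C1 distance of 1.44 Å at the reactant end of the path and a C8-O7 distance of 1.39 Å. How long is the carbon-nitrogen contact at the top of the path? The saddle point shows an N2-C1 distance of 2.14 Å at the transition state. On this length, the forecast of 2.20 Å for N2-C1 came out 0.06 Å too long, which counts as a hit. The other contact is to be checked in the same way. For it the optimised saddle point has a C8-O7 distance of 1.96 Å. The forecast of 2.10 Å for C8-O7 came out 0.14 Å too long, which counts as a hit.

A distance alone does not tell how much bonding is left, and a second measure is needed. A word on definitions: the bond orders are of Wiberg's kind, in the IAO basis and the charges are IAO charges, at B3LYP-D3(BJ)/def2-SVP. The two stretched contacts keep a bond order of 0.36 for N2-C1 at the transition state and a bond order of 0.37 for C8-O7. Set against the whole change of each bond, N2-C1 has made 64% of its change in bond order, and C8-O7 has made 62% of its change in bond order. Do the bonds that stay in the fragments respond as well? Inside the dipole fragment the analysis finds a bond order of 1.35 for N2-N5 and a bond order of 1.23 for N5-O7. Between the two carbons there is a bond order of 2.25 for C8-C1. The average answers how far the ring opening has come: the two breaking bonds have made 63% of their change in bond order on average. Where the saddle point lies along the path can now be said: the blind forecast that the transition state would be late holds: this is a late transition state.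

The energy remains, and an energy means nothing until its convention is fixed. Here it is: what follows is electronic energy at M06-2X/def2-TZVP on geometries from B3LYP-D3(BJ)/def2-SVP in the gas phase wherever nothing else is named, with each barrier counted from the minimum at the reactant end of the path. What does the fragmentation cost from one end of the path to the other? The calculation gives a reaction energy in electronic energy between the minima at the two ends of the path at M06-2X/def2-TZVP//B3LYP-D3(BJ)/def2-SVP in the gas phase that comes to 30.9 kcal/mol. How high is the top, and does the answer depend on the functional chosen? On the geometry's own level there is a barrier in electronic energy above the minimum at the reactant end of the path at B3LYP-D3(BJ)/def2-SVP in the gas phase that comes to 56.6 kcal/mol. A second functional returns a barrier in electronic energy above the minimum at the reactant end of the path at ωB97M-V/def2-TZVP//B3LYP-D3(BJ)/def2-SVP in the gas phase that comes to 66.0 kcal/mol. The value to be judged is a barrier in electronic energy above the minimum at the reactant end of the path at M06-2X/def2-TZVP//B3LYP-D3(BJ)/def2-SVP in the gas phase that comes to 65.3 kcal/mol. Set beside it, the blind forecast of 40.0 kcal/mol for the barrier in electronic energy above the minimum at the reactant end of the path at M06-2X/def2-TZVP//B3LYP-D3(BJ)/def2-SVP in the gas phase came out 25.3 kcal/mol too low.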